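On the four reacting carbons of `O=c1o[cH:9][cH:6][cH:3][cH:4]1.C[C:8]#[C:2]C(F)(F)F>>C[C:8]1=[C:2](C(F)(F)F)[C@H:9]2OC(=O)[C@@H:4]1[CH:3]=[CH:6]2`, C9 carries one hydrogen and sits next to the ring oxygen, C4 carries one hydrogen and sits next to the carbonyl carbon, C8 carries the methyl group, and C2 carries the trifluoromethyl group.

As drawn, from left to right, this step is a Diels-Alder reaction of a 2-pyrone with an alkyne.

The pyrone `O=c1[cH:4][cH:3][cH:6][cH:9]o1` is a six-membered ring of five carbons and one oxygen; from the ring oxygen it runs through C9, C6, C3 and C4 to the carbonyl carbon. The alkyne `C[C:8]#[C:2]C(F)(F)F` is a chain of four carbons with C8-C2 as the triple bond in its middle. The product `C[C:8]1=[C:2](C(F)(F)F)[C@@H:9]2[CH:6]=[CH:3][C@H:4]1C(=O)O2` is a bicyclic lactone with C9 and C4 as its bridgeheads, joined by three bridges of two atoms each: C2 and C8, C6 and C3, and the ring oxygen with the carbonyl carbon.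

Two bonds form, C4-C8 and C9-C2, and no bond breaks. C8-C2 stands as a double bond in the product. With the pyrone ring written in alternating single and double bonds, C6-C9 and C4-C3 each drop to a single bond, and C3-C6 rises to a double bond.

Each reaction energy is taken between the separate, relaxed molecules of the two sides; only the level of the energy changes: the geometries are those of B3LYP-D3(BJ)/def2-SVP; the energies are electronic, in the gas phase. This step's reaction energy reads -30.1 kcal/mol at B3LYP/def2-SVP and -39.4 kcal/mol at B3LYP-D3(BJ)/def2-SVP; the shift is -9.3 kcal/mol. Over 389 counted steps of this class, the same change of level shifts the reaction energy by -9.0 kcal/mol in the median, by -10.6 kcal/mol to -7.8 kcal/mol in eight of ten; this step is among those counted and lies inside that span. For a further step of this class, the estimate of the reaction energy at B3LYP-D3(BJ)/def2-SVP is the value at B3LYP/def2-SVP less 9.0 kcal/mol, allowing 1.6 kcal/mol, that span's farthest reach from its median; what the margin covers is the shift's spread among the counted steps, not the error of either level. This step by the rule: -30.1 kcal/mol less 9.0 kcal/mol comes to -39.1 kcal/mol; the value computed at B3LYP-D3(BJ)/def2-SVP is -39.4 kcal/mol; the difference, 0.3 kcal/mol, is inside the margin.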